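In `O=C1CC[N+:1](=[CH2:4])[N-:7]1` a five-membered ring holds two neighbouring nitrogens. N7 carries the formal negative charge and is bonded to the ring's carbonyl carbon. N1 carries the formal positive charge and is double-bonded to the methylene end C4, outside the ring. Two methylene groups link N1 to the carbonyl carbon. In `FC(F)(F)[N:6]=[CH2:9]` the trifluoromethyl group stands on N6, and N6 is double-bonded to the methylene end C9. C4 and C9 each carry two hydrogens and no other group.

What do these two molecules become? The product is `O=C1CC[N:1]2[CH2:4][CH2:9][N:6](C(F)(F)F)[N:7]12`. Two bonds form, C4-C9 and N7-N6. C4-N1 drops to a single bond, and C9-N6 drops to a single bond. A second five-membered ring now stands beside the old one, and the two rings share the bond between the two nitrogens of the old ring. Neither of those nitrogens carries a formal charge in the product.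

The step drawn here, read from left to right, is a 1,3-dipolar cycloaddition of an azomethine imine to an imine. This way round is computed here as a rival to the other one; whether partners of these two kinds take it in an experiment is not said here.

Where were the structures found? The saddle point and the minima on both sides were optimised at B3LYP-D3(BJ)/def2-SVP, in gas phase, and every other level here is a single point on those structures. The saddle point is endo, with the trifluoromethyl group on N6 pointing to the side of N1, the dipole's middle atom.

How high is the barrier, and how far does the number differ from level to level? To fix the terms, barriers are counted from the separated molecules; unless something else is named they are given in electronic energy, in the gas phase, at B3LYP-D3(BJ)/def2-SVP.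

What does each change of level do? The first level to take has a basis set of its own. In the calculation, going from B3LYP-D3(BJ)/def2-SVP to B3LYP/6-31G(d)//B3LYP-D3(BJ)/def2-SVP, in electronic energy in the gas phase, raises the barrier, counted from the separated molecules, by 6.5 kcal/mol (this shift includes the effect of dropping the dispersion correction). The next level keeps that basis set. Here, going from B3LYP-D3(BJ)/def2-SVP to B3LYP-D3(BJ)/6-31G(d)//B3LYP-D3(BJ)/def2-SVP, in electronic energy in the gas phase, moves the barrier, counted from the separated molecules, by 0.7 kcal/mol, which counts as about the same. Another functional on that basis set comes next, and going from B3LYP-D3(BJ)/def2-SVP to M06-2X/6-31G(d)//B3LYP-D3(BJ)/def2-SVP, in electronic energy in the gas phase, raises the barrier, counted from the separated molecules, by 1.6 kcal/mol. Two levels remain, each with a functional and a basis set of its own. For the first of them, going from B3LYP-D3(BJ)/def2-SVP to PBE0-D3(BJ)/def2-TZVP//B3LYP-D3(BJ)/def2-SVP, in electronic energy in the gas phase, raises the barrier, counted from the separated molecules, by 3.6 kcal/mol. For the second, going from B3LYP-D3(BJ)/def2-SVP to ωB97X-D/6-311+G(d,p)//B3LYP-D3(BJ)/def2-SVP, in electronic energy in the gas phase, raises the barrier, counted from the separated molecules, by 4.5 kcal/mol.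

What are the barriers themselves, level by level? In the computed energies, keeping the structures of the saddle point and of the minima on both sides as B3LYP-D3(BJ)/def2-SVP gave them, the barrier in electronic energy above the separated molecules in the gas phase is 5.8 kcal/mol at B3LYP-D3(BJ)/def2-SVP, 12.3 kcal/mol at B3LYP/6-31G(d), 5.1 kcal/mol at B3LYP-D3(BJ)/6-31G(d), 7.4 kcal/mol at M06-2X/6-31G(d), 9.4 kcal/mol at PBE0-D3(BJ)/def2-TZVP and 10.3 kcal/mol at ωB97X-D/6-311+G(d,p).

And what separates the two sides of the step? The calculation starts from a -19.0 kcal/mol reaction energy in electronic energy between the separate, relaxed molecules of the two sides at B3LYP-D3(BJ)/def2-SVP in the gas phase. Next comes a -10.7 kcal/mol reaction energy in electronic energy between the separate, relaxed molecules of the two sides at B3LYP/6-31G(d)//B3LYP-D3(BJ)/def2-SVP in the gas phase, and then a -17.8 kcal/mol reaction energy in electronic energy between the separate, relaxed molecules of the two sides at B3LYP-D3(BJ)/6-31G(d)//B3LYP-D3(BJ)/def2-SVP in the gas phase. The series goes on with a -25.6 kcal/mol reaction energy in electronic energy between the separate, relaxed molecules of the two sides at M06-2X/6-31G(d)//B3LYP-D3(BJ)/def2-SVP in the gas phase and a -20.8 kcal/mol reaction energy in electronic energy between the separate, relaxed molecules of the two sides at PBE0-D3(BJ)/def2-TZVP//B3LYP-D3(BJ)/def2-SVP in the gas phase. It closes with a -21.7 kcal/mol reaction energy in electronic energy between the separate, relaxed molecules of the two sides at ωB97X-D/6-311+G(d,p)//B3LYP-D3(BJ)/def2-SVP in the gas phase.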